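I begin with what the forecaster could see. It saw the structures, the bonds that change, the level and the medium. It saw no number of the calculation. Here is the step as drawn: `CC(C)(C)[N+:7]([BH3-:9])=[C:2](C)C>>CC(C)(C)[N:7]([BH2:9])[CH:2](C)C`.

The step drawn here, read from left to right, is a hydride shift from boron to carbon in the Lewis adduct of a borane and an imine.

The step starts from the Lewis adduct of the borane and the imine, and the B-N bond stays; this calculation treats that adduct alone, in the gas phase.

I read the drawing. N7 carries a tert-butyl group, B9 and a double bond to C2. C2 carries two methyl groups. N7 has a formal plus charge and B9 a formal minus charge. The product shows neither charge. H9 leaves B9 and lands on C2. So B9-H9 breaks and H9-C2 forms. C2-N7 drops to a single bond. That much is plain from the structures.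

Now the forecaster's reasoning. The forecaster reasoned that the step would be strongly exothermic. It reasoned that the charge separation of the reactant would vanish and that C2 would become saturated. The forecaster expected a bent path for the moving hydrogen to keep the barrier from being very small. It thought that the polarized boron-hydrogen bond and the nearby electrophilic C2 should ease the shift. The forecaster reasoned that a strongly exothermic step should have its transition state on the reactant side. It expected an early transition state. It expected B9-H9 to be only moderately stretched and H9-C2 to be still long there. The forecaster guessed one figure for the barrier and one distance for each of these two bonds.

Now I turn to the calculation, and I fix the ground for the energies. Barriers are counted from the minimum at the reactant end of the path; unless something else is named they are given in electronic energy, in the gas phase, at PBE0-D3(BJ)/def2-TZVP//B3LYP-D3(BJ)/def2-SVP.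

How high is the climb? The calculation gives a 19.4 kcal/mol barrier in electronic energy above the minimum at the reactant end of the path at PBE0-D3(BJ)/def2-TZVP//B3LYP-D3(BJ)/def2-SVP in the gas phase. The blind forecast of 21.0 kcal/mol for the barrier in electronic energy above the minimum at the reactant end of the path at PBE0-D3(BJ)/def2-TZVP//B3LYP-D3(BJ)/def2-SVP in the gas phase was 1.6 kcal/mol too high, which counts as a hit.

What about the step as a whole? The two ends of the path stand apart by a reaction energy in electronic energy between the minima at the two ends of the path at PBE0-D3(BJ)/def2-TZVP//B3LYP-D3(BJ)/def2-SVP in the gas phase that comes to -23.0 kcal/mol.

Next, the saddle point. The optimised structure has a single imaginary frequency of 293i cm-1. The path runs in two stages through a single transition state, with no minimum between them. Of the stretching of the two forming and breaking bonds in the imaginary mode, H9-C2 makes up 99%.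

I take boron now. The reactant end of the path has a B9-H9 distance of 1.22 Å at the reactant end of the path. The transition state has a B9-H9 distance of 1.26 Å at the transition state. The forecast of 1.38 Å for B9-H9 was 0.12 Å too long.

I move to carbon. The product end of the path has an H9-C2 distance of 1.10 Å at the product end of the path. The transition state has an H9-C2 distance of 1.92 Å at the transition state. The forecast of 1.50 Å for H9-C2 was 0.42 Å too short.

How far have the bonds come? I need one definition for that: by bond order is meant the Wiberg bond order in the IAO basis, by charge the IAO charge, at B3LYP-D3(BJ)/def2-SVP. The saddle point carries an H9-C2 bond order of 0.11 at the transition state and a B9-H9 bond order of 0.79. Around nitrogen I find a C2-N7 bond order of 1.39 and a B9-N7 bond order of 0.70.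

I check the charges on the atoms at each end of the moving hydrogen. The reactant end of the path has B9 with a charge of -0.37 e at the reactant end of the path, and the transition state has B9 with a charge of -0.28 e at the transition state. On the carbon side, the reactant end of the path has C2 with a charge of 0.22 e at the reactant end of the path, and the transition state has C2 with a charge of 0.30 e at the transition state.

Now I put the progress into percentages. H9-C2 has made 11% of its change in bond order, and B9-H9 has made 19% of its change in bond order. The pair has a synchronicity of 0.74 at the transition state. On average the two forming and breaking bonds stand at 15% of their change in bond order at the transition state. The blind forecast that the transition state would be early holds: this is an early transition state.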